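The question is which bonds change in the step `C[SiH:2](C)[CH2:9]/[CH:4]=[CH:1]/c1ccccn1>>C[SiH:2](C)[C@@H:1](c1ccccn1)[CH:4]=[CH2:9]` and what the calculation gives for its barrier. The bond Si2-C1 has to be made and the bond Si2-C9 has to be broken. The step drawn here, read from left to right, is a 1,3-silyl shift of an allylsilane. In the reactant, the silicon atom Si2 carries two methyl groups, one hydrogen and the methylene carbon C9. C9 is joined to C4, and C4 is doubly bonded to C1, so a chain of three carbons runs from the silicon to the ring. C1 bears one hydrogen and a pyridine ring, joined through the ring carbon next to the nitrogen. C4 bears one hydrogen, and C9 bears two. The double bond is drawn trans, with C9 and the pyridine ring on opposite sides of it. C9 and C1 are the two ends of the chain, with C4 between them, and Si2 is bonded to one end in the reactant and to the other in the product. The two methyl groups and the hydrogen stay on Si2, and each of the three chain carbons keeps its hydrogens. The pyridine ring carries no further substituent, and none of its bonds changes. In the product, Si2-C1 is the new bond, C9-C4 rises to a double bond and C4-C1 drops to a single bond. C1 now bears silicon, hydrogen, the pyridine ring and C4, four different groups, and is a stereocentre drawn as one enantiomer, while C9 is a terminal methylene. The geometries come from B3LYP-D3(BJ)/def2-SVP; the barriers, electronic energies in the gas phase, count from the reactant at its lowest located minimum. From M06-2X/def2-TZVP to ωB97M-V/def2-TZVP this step's barrier goes from 43.5 kcal/mol to 45.2 kcal/mol: by +1.7 kcal/mol. Of its class 138 steps are computed alike: for them that move has a median of +1.5 kcal/mol, and eight of ten lie between +1.1 kcal/mol and +2.0 kcal/mol: this step lies inside that span. A next step of this class computed alike: its barrier at M06-2X/def2-TZVP plus the class's median, give or take 0.5 kcal/mol, is what to expect at ωB97M-V/def2-TZVP: it held in eight of ten or more of these steps. This step's own sum, 45.0 kcal/mol, misses its barrier at ωB97M-V/def2-TZVP by 0.2 kcal/mol: within the allowance; with nothing added the two barriers lie 1.7 kcal/mol apart; this step is itself among the 138 steps counted.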